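Today we have one pair of starting structures, `[N-:5]=[N+:9]=[O:8]` and `O=[N+]([O-])[C:7]1=[CH:4]CCCC1`, and two paths away from them. Look at what you have been given. One molecule is a chain of three atoms, N5, N9 and O8, with N9 in the middle. The other is a six-membered ring with a double bond C7-C4, where C7 carries the nitro group and C4 carries a hydrogen.

Where is the fork? It lies in which of N5 and O8 meets which carbon. On the nitro-bearing carbon at nitrogen path you draw `[N-:5]=[N+:9]=[O:8].O=[N+]([O-])[C:7]1=[CH:4]CCCC1>>O=[N+]([O-])[C@:7]12CCCC[C@H:4]1[O:8][N:9]=[N:5]2`: O8-C4 forms and N5-C7 forms. Read around the new ring on this path and you pass C7, N5, N9, O8 and C4. On the nitro-bearing carbon at oxygen path you draw `[N-:5]=[N+:9]=[O:8].O=[N+]([O-])[C:7]1=[CH:4]CCCC1>>O=[N+]([O-])[C@:7]12CCCC[C@H:4]1[N:5]=[N:9][O:8]2`: O8-C7 forms and N5-C4 forms, and the ring now reads C4, N5, N9, O8 and C7. Either way a five-membered ring closes onto the six-membered one, C7 keeps its nitro group and C4 keeps its hydrogen. In both drawings, C7-C4 drops to a single bond and O8-N9 drops to a single bond.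

A word on terms for what comes next: bond orders are Wiberg bond orders in the IAO basis, at B3LYP-D3(BJ)/def2-SVP. Three questions are open now. How far has each pair of new bonds come at its transition state? Do the two bonds of a pair move evenly? And how high is each barrier?

At the transition state of either path, the reacting atoms form a ring of five atoms. Take the pair O8-C4 and N5-C7. How long are these two bonds? The optimised structure has 1.98 Å for O8-C4 and 2.03 Å for N5-C7 at the transition state of the nitro-bearing carbon at nitrogen path. And how far have they come? On average the two forming bonds stand at 44% of their change in bond order.

Now exchange the two carbons and ask the same of O8-C7 and N5-C4. This saddle point shows 2.07 Å for O8-C7 and 1.92 Å for N5-C4 at the transition state of the nitro-bearing carbon at oxygen path. On average the two forming bonds stand at 41% of their change in bond order. Which of this pair has come further? N5-C4 is further along than O8-C7 at the transition state of the nitro-bearing carbon at oxygen path.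

For the energies that come now, unless the sentence names something else, read every energy as electronic energy at ωB97M-V/def2-TZVP on geometries from B3LYP-D3(BJ)/def2-SVP in the gas phase and every barrier as measured from the separated molecules. What do you get for the two barriers? In the calculation, the barrier in electronic energy above the separated molecules at ωB97M-V/def2-TZVP//B3LYP-D3(BJ)/def2-SVP in the gas phase on the nitro-bearing carbon at oxygen path, 32.1 kcal/mol, and that on the nitro-bearing carbon at nitrogen path, 31.2 kcal/mol, are about the same. Written as a gap, the barrier in electronic energy above the separated molecules at ωB97M-V/def2-TZVP//B3LYP-D3(BJ)/def2-SVP in the gas phase of the nitro-bearing carbon at nitrogen path and that of the nitro-bearing carbon at oxygen path lie 0.9 kcal/mol apart, which counts as about the same. The nitro-bearing carbon at nitrogen path and the nitro-bearing carbon at oxygen path lie too close to name a winner.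

What, then, sets the two saddle points apart? Start with where they stand on their paths: the transition state is central in both paths. How evenly do the two new bonds move? The synchronicity at the transition state of the nitro-bearing carbon at nitrogen path, 0.98, is larger than that at the transition state of the nitro-bearing carbon at oxygen path, 0.76. What about the two products, each taken from the same starting pair? The reaction energy in electronic energy between the separate, relaxed molecules of the two sides at ωB97M-V/def2-TZVP//B3LYP-D3(BJ)/def2-SVP in the gas phase on the nitro-bearing carbon at oxygen path, -11.3 kcal/mol, is lower than that on the nitro-bearing carbon at nitrogen path, -6.5 kcal/mol. One more pair of barriers remains for you to set beside the earlier pair: the barrier in electronic energy above the separated molecules at B3LYP-D3(BJ)/def2-SVP in the gas phase on the nitro-bearing carbon at oxygen path, 27.4 kcal/mol, and that on the nitro-bearing carbon at nitrogen path, 26.8 kcal/mol, are about the same.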